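What barrier does the step `[CH2:4]=[CH2:3].O=[CH:2]NO>>O=[C:2](NO)[CH2:3][CH3:4]` carry in two kinds of calculation on one set of geometries, where does it stand among its class, and what does that say for a next step of the class? The bonds to be made are C3-C2 and C4-H2, the bond to be broken is C2-H2, and C3-C4 drops to a single bond. What changes in this step is this: a carbon-carbon bond forms, a carbon-hydrogen bond forms, a carbon-hydrogen bond breaks and a carbon-carbon double bond becomes a single bond; the class of this step holds steps that start from two molecules, taken from a public data set and computed anew, that share one pattern of such changes with it. Of a structure only the changing bonds, and which of them have an atom in common, decide on membership; 10 non-hydrogen atoms is the largest member's size. One molecule is ethene, `[CH2:4]=[CH2:3]`: C3 and C4 are its two methylene carbons, joined by the double bond, and each of them bears two hydrogens. The other molecule, `O=[CH:2]NO`, is a formamide with a hydroxy group on its nitrogen. Its carbonyl carbon, C2, bears a doubly bonded oxygen, that nitrogen and H2, the one hydrogen on this carbon. The nitrogen carries one hydrogen beside the hydroxy group. At the saddle point C2, H2, C4 and C3 form a ring of four atoms. The product, `[CH3:4][CH2:3][C:2](=O)NO`, has a new carbon chain: C2 bears C3 where it bore H2, C3 is a methylene carbon between C2 and C4, and C4 is a methyl carbon with the former H2 as its third hydrogen. Geometries from B3LYP-D3(BJ)/def2-SVP; on them electronic energies in the gas phase, barriers from the separated molecules. The barrier of this step: 69.3 kcal/mol at B3LYP-D3(BJ)/def2-SVP; 70.8 kcal/mol at ωB97M-V/def2-TZVP; the move, +1.5 kcal/mol. In its class, 86 steps computed alike, the same change comes to +3.6 kcal/mol in the median and to between +1.1 kcal/mol and +5.8 kcal/mol in eight of ten: this step lies inside that span. An estimate for a next step of the class computed alike: its barrier at B3LYP-D3(BJ)/def2-SVP and the class's median on top, 2.5 kcal/mol either way, for the barrier at ωB97M-V/def2-TZVP; eight of ten or more of the counted steps bear that out. If nothing is added, this step's barrier at B3LYP-D3(BJ)/def2-SVP is 1.5 kcal/mol off the one at ωB97M-V/def2-TZVP; with the median added the sum reads 72.9 kcal/mol and misses by 2.1 kcal/mol: within the allowance; for this one step adding the median widens the miss. This step belongs to the 86 steps counted.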